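How high is the barrier when this substituted cyclohexane ring leaves its chair? The answer begins with the drawing:

`Clc1cc(Cl)cc(C[NH:4][C@@H:1]2[CH2:2][C@@H:8]([c:3]3nc4nc(Cl)ccc4[nH]3)[CH2:7][CH2:5][CH2:6]2)c1`

The moving part is the ring C1-C6-C5-C7-C8-C2. N4, which bears a dichlorobenzyl group, sits on C1, and C8 holds C3 of a fused heteroaromatic system that carries a chlorine, with C2 lying between C1 and C8. No bond forms or breaks: this is a cyclohexane ring passing out of its chair. The chair is the one in which N4 on C1 is equatorial and C3 on C8 is axial. The path starts from this chair, which need not be the lower one. Both energies and geometries come from OrbMol v2, a neural network potential.

The forecaster reasoned from the drawing alone. The flat aromatic group on C8 was judged to press on the axial hydrogens at C1 and C5, which placed strain in the start. Taking the unsubstituted ring as a baseline, the forecaster reasoned that leaving this chair released part of that strain, as twisting swung C3 towards an outward, pseudo-equatorial direction. A trans pair also seemed to suit a twist-boat, with both groups pointing roughly outward, and the forecaster lowered the end point on that account. The barrier was lowered by a smaller step, for the transition region kept its eclipsing and relieved the axial contact only in part. Against this, the forecaster weighed that the start in the gas phase might gain from the dichlorophenyl ring folding over the heteroaromatic group, or from a weak contact between the ring nitrogen-hydrogen and N4. Such attractions could be partly lost on twisting, though flexible side chains tended to keep them, and a small allowance was added for this.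

The calculation then followed the ring along its path. From the chair the ring passes to a twist-boat. Barriers start from the starting minimum, in gas-phase electronic energy, save where noted. The ring crosses a 9.4 kcal/mol barrier in electronic energy. One initial conformer stands behind the barrier. For the barrier in electronic energy the guess came to 9.7 kcal/mol, 0.3 kcal/mol too high. Counted from the start, the final form is 3.3 kcal/mol higher in electronic energy. For end minus start in electronic energy the guess stood at 3.8 kcal/mol, 0.5 kcal/mol too high. The potential approximates ωB97M-V/def2-TZVPD. The same step carries a barrier of 9.6 kcal/mol in free energy at 298 K, low modes treated after Grimme. In free energy at 298 K the end lies at 3.3 kcal/mol against the start. The twist-boat returns over a barrier of 6.1 kcal/mol in electronic energy for the way back. The ring's puckering amplitude moves from 0.57 Å through 0.59 Å at the saddle to 0.81 Å. This is the first leg of a ring inversion; the way on to the other chair was not computed.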